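`C/[C:3]([CH3:7])=[CH:8]/[CH:6]=[N:9]/c1ccccc1F`

Notes on this step, for later. C3 carries two methyl groups, and one of them is C7, which holds H7. C3 is double-bonded to C8, a plain carbon with one hydrogen. C8 is joined to C6, the imine carbon, and C6 is double-bonded to N9. N9 carries a phenyl ring with a fluorine next to the ring carbon attached to nitrogen.

The step as drawn: `C/[C:3]([CH3:7])=[CH:8]/[CH:6]=[N:9]/c1ccccc1F>>C[C:3](=[CH2:7])/[CH:8]=[CH:6]\[NH:9]c1ccccc1F`.

As drawn, from left to right, this step is a [1,5] sigmatropic shift of hydrogen from a methyl group, cis to the imine carbon and facing the lone pair of nitrogen, to the nitrogen of a 1-azadiene, giving a dienamine.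

Reading the two sides against each other, H7-C7 breaks and H7-N9 forms. C7-C3 rises to a double bond and C3-C8 drops to a single bond. C8-C6 rises to a double bond and C6-N9 drops to a single bond.

The forecaster reasoned that stretching H7-C7 while the hydrogen is shared between two ends should be the costly part. It reasoned that the lone pair and electronegativity of N9 would make nitrogen a better partner for the hydrogen than a carbon end. It also expected the methyl group on C3 to help the allylic character developing at C3. The barrier should then sit somewhat below that of an all-carbon chain.

For the energy of the product, the forecaster expected turning an imine into an enamine to cost a little. It expected the loss of alkene substitution to cost a little more. Against that, the conjugated dienamine should bring a gain from the nitrogen lone pair feeding the diene and the aryl ring. The forecaster concluded that the product should lie slightly above the reactant.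

Now the energies: the level is ωB97M-V/def2-TZVP//B3LYP-D3(BJ)/def2-SVP in the gas phase, the energies are given in electronic energy and a barrier is counted from the reactant at its lowest located minimum, unless something else is named.

How high is the saddle point? The calculation arrives at a barrier of 30.1 kcal/mol above the reactant at its lowest located minimum, in electronic energy at ωB97M-V/def2-TZVP//B3LYP-D3(BJ)/def2-SVP in the gas phase.

The blind forecast of 31.0 kcal/mol for the barrier in electronic energy above the reactant at its lowest located minimum at ωB97M-V/def2-TZVP//B3LYP-D3(BJ)/def2-SVP in the gas phase proved 0.9 kcal/mol too high, which counts as a hit.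

The reactant end of the path is a second starting point. From there the same saddle point has a barrier of 28.4 kcal/mol above the minimum at the reactant end of the path, in electronic energy at ωB97M-V/def2-TZVP//B3LYP-D3(BJ)/def2-SVP in the gas phase.

What do other levels make of the same structures? With the saddle point and the minima on both sides kept as optimised at B3LYP-D3(BJ)/def2-SVP, the barrier in electronic energy above the reactant at its lowest located minimum in the gas phase comes to 26.0 kcal/mol at B3LYP-D3(BJ)/def2-SVP, 31.4 kcal/mol at M06-2X/6-31G(d), 26.9 kcal/mol at ωB97X-D/def2-SVP, 29.5 kcal/mol at ωB97X-D/def2-TZVP and 30.1 kcal/mol at ωB97M-V/def2-TZVP.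

In electronic energy in the gas phase, the change from B3LYP-D3(BJ)/def2-SVP to M06-2X/6-31G(d)//B3LYP-D3(BJ)/def2-SVP raises the barrier, counted from the reactant at its lowest located minimum, by 5.4 kcal/mol.

In electronic energy in the gas phase, the change from B3LYP-D3(BJ)/def2-SVP to ωB97X-D/def2-SVP//B3LYP-D3(BJ)/def2-SVP moves the barrier, counted from the reactant at its lowest located minimum, by 0.9 kcal/mol: the two values count as about the same.

In electronic energy in the gas phase, the change from B3LYP-D3(BJ)/def2-SVP to ωB97X-D/def2-TZVP//B3LYP-D3(BJ)/def2-SVP raises the barrier, counted from the reactant at its lowest located minimum, by 3.5 kcal/mol.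

Where does the step lead? The step has a reaction energy of 3.5 kcal/mol between the reactant and the product, each at its lowest located minimum, in electronic energy at ωB97M-V/def2-TZVP//B3LYP-D3(BJ)/def2-SVP in the gas phase.

The blind forecast of 3.0 kcal/mol for the reaction energy in electronic energy between the reactant and the product, each at its lowest located minimum at ωB97M-V/def2-TZVP//B3LYP-D3(BJ)/def2-SVP in the gas phase proved 0.5 kcal/mol too low, which counts as a hit.

The path itself has a reaction energy of 1.2 kcal/mol between the minima at the two ends of the path, in electronic energy at ωB97M-V/def2-TZVP//B3LYP-D3(BJ)/def2-SVP in the gas phase.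

The geometry's own level has a reaction energy of 0.3 kcal/mol between the minima at the two ends of the path, in electronic energy at B3LYP-D3(BJ)/def2-SVP in the gas phase.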